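A: Start with the bonds. In `O[CH2:1][C@H:3]1C[C@H:9]1[OH:5]` three bonds break: C1-H1 breaks, O5-H5 breaks, and the ring bond C3-C9 breaks. One bond forms: H1-H5 forms, and that is the hydrogen molecule leaving.

B: And what remains of the carbon skeleton?

A: C1-C3 rises to a double bond and C9-O5 rises to a double bond. The three-membered ring is opened, the alcohol carbon C9 ends as an aldehyde carbon, and C1 keeps its hydroxyl group on the new double bond. The products are `[H][H]` and `O=CC/C=C/O`.

B: Count the atoms that take part.

A: H1, C1, C3, C9, O5, H5. At the saddle point these reacting atoms form a ring of six atoms.

B: Where do the geometries come from?

A: The saddle point and the minima on both sides were optimised at B3LYP-D3(BJ)/def2-SVP in the gas phase. Each other level is a single point on those geometries.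

B: Then the open questions are plain. How high is the barrier at the geometry's own level? What do the two other levels make of it? Which way does each one move the number, and by how much?

A: The convention comes ahead of any number: energies are given in electronic energy at B3LYP-D3(BJ)/def2-SVP in the gas phase, unless something else is named, and a barrier is counted from the minimum at the reactant end of the path.

B: Go on, the geometry's own level.

A: The calculation gives a barrier of 51.5 kcal/mol in electronic energy above the minimum at the reactant end of the path at B3LYP-D3(BJ)/def2-SVP in the gas phase.

B: Next level.

A: There the calculation gives a barrier of 61.8 kcal/mol in electronic energy above the minimum at the reactant end of the path at M06-2X/def2-TZVP//B3LYP-D3(BJ)/def2-SVP in the gas phase.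

B: And the third?

A: The calculation gives a barrier of 60.6 kcal/mol in electronic energy above the minimum at the reactant end of the path at ωB97M-V/def2-TZVP//B3LYP-D3(BJ)/def2-SVP in the gas phase.

B: What of the energy between the two ends of the path, in the same order of levels?

A: The calculation gives a reaction energy of 10.4 kcal/mol in electronic energy between the minima at the two ends of the path at B3LYP-D3(BJ)/def2-SVP in the gas phase. Then comes a reaction energy of 17.5 kcal/mol in electronic energy between the minima at the two ends of the path at M06-2X/def2-TZVP//B3LYP-D3(BJ)/def2-SVP in the gas phase. The third value is a reaction energy of 15.0 kcal/mol in electronic energy between the minima at the two ends of the path at ωB97M-V/def2-TZVP//B3LYP-D3(BJ)/def2-SVP in the gas phase.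

B: Now the shifts of the barrier against the geometry's own level.

A: According to the calculation, going from B3LYP-D3(BJ)/def2-SVP to M06-2X/def2-TZVP//B3LYP-D3(BJ)/def2-SVP, in electronic energy in the gas phase, raises the barrier, counted from the minimum at the reactant end of the path, by 10.3 kcal/mol.

B: And the other one?

A: According to the calculation, going from B3LYP-D3(BJ)/def2-SVP to ωB97M-V/def2-TZVP//B3LYP-D3(BJ)/def2-SVP, in electronic energy in the gas phase, raises the barrier, counted from the minimum at the reactant end of the path, by 9.1 kcal/mol.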